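`CC[CH:4]=[N+:7]=[N-:9].COC(=O)[C:5]#[C:8]C(F)(F)F`

Which bonds change when this diazo compound meets this alkyne, and what does the barrier of the step come to in two kinds of calculation? An ethyl group and one hydrogen sit on C4 of the diazo compound, and the alkyne carries a methyl ester group on C5 and a trifluoromethyl group on C8, in `CC[CH:4]=[N+:7]=[N-:9].COC(=O)[C:5]#[C:8]C(F)(F)F>>CC[C@@H:4]1[N:7]=[N:9][C:5](C(=O)OC)=[C:8]1C(F)(F)F`. The step drawn here, read from left to right, is a 1,3-dipolar cycloaddition of a diazo compound to an alkyne.

In the diazo compound, C4, N7 and N9 form a chain of three atoms: C4 is doubly bonded to N7, and N7 is doubly bonded to N9. N7 carries the formal positive charge and N9 the formal negative charge. In the alkyne, C5 and C8 are joined by a triple bond, and each holds one substituent and no hydrogen. Two bonds form. C4-C8 is a new bond, joining the carbon of the diazo compound to the alkyne carbon that bears the trifluoromethyl group. N9-C5 is a new bond, joining the terminal nitrogen to the alkyne carbon that bears the ester group. No bond breaks. C4-N7 drops to a single bond, and C8-C5 drops to a double bond. N7-N9 is drawn double on the left and double on the right. At the saddle point the reacting atoms form a ring of five atoms. The product is a neutral ring through C4, N7, N9, C5 and C8, with both formal charges gone. C4, drawn with a defined configuration, now bears hydrogen, the ethyl group, N7 and C8.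

Gas phase, electronic energies, barriers from the complex of the two partners; the geometries come from B3LYP-D3(BJ)/def2-SVP. A complex of the two molecules lies 9.3 kcal/mol below them at B3LYP-D3(BJ)/def2-SVP, and the saddle point 2.5 kcal/mol below them: counted from the separated molecules the barrier would be negative, so the barriers here count from the complex. The depth of the complex is no sharp number here: in a double-zeta basis close partners borrow each other's basis functions, and that lowers both the complex and the transition state by a few kcal/mol against the separated molecules. Between B3LYP-D3(BJ)/def2-SVP and B3LYP-D3(BJ)/def2-TZVP this step's barrier moves by -0.3 kcal/mol: from 6.8 kcal/mol to 6.5 kcal/mol. Among the 248 steps of its class computed alike the median move is +0.8 kcal/mol; between -0.1 kcal/mol and +1.7 kcal/mol lie eight of ten: this step lies under the lower end of that span. For a next step of this class computed alike: add the class's median to the barrier at B3LYP-D3(BJ)/def2-SVP and allow for 0.9 kcal/mol: in eight of ten or more of these steps the sum lay that near the barrier at B3LYP-D3(BJ)/def2-TZVP. For this step the sum did not come within the allowance: 7.6 kcal/mol, 1.1 kcal/mol from its barrier at B3LYP-D3(BJ)/def2-TZVP; taken as it is, the barrier at B3LYP-D3(BJ)/def2-SVP misses that at B3LYP-D3(BJ)/def2-TZVP by 0.3 kcal/mol; this step is itself among the 248 steps counted.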